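`C[C-:2]([N+:7](C1OCCO1)=[CH2:9])[CH:6]=[C:5](C)[CH3:4]`

The bond that has to break is H4-C4 and the bond that has to form is H4-C9, and the drawing sets out both: `C[C-:2]([N+:7](C1OCCO1)=[CH2:9])[CH:6]=[C:5](C)[CH3:4]>>C/[C:2]([N:7](C1OCCO1)[CH3:9])=[CH:6]/[C:5](C)=[CH2:4]`. The step drawn here, read from left to right, is a [1,6] shift of hydrogen from a methyl group, cis to the dipole on the far carbon of the vinyl group, to the methylene end of a vinyl azomethine ylide, giving an N-methyl-1-aminodiene. On the left side, C4 is one of two methyl groups on C5, C5 is double-bonded to C6, and C6 is joined to C2. C2 carries a methyl group and the formal negative charge. It is bonded to N7, which carries the formal positive charge and is double-bonded to C9. The remaining substituent is a five-membered ring with two oxygens, attached through the carbon between them. That ring carbon sits on N7.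

Walk along the chain from C4 through C5, C6, C2 and N7 to C9, and the rest of the bookkeeping appears. C4-C5 rises to a double bond and C6-C2 rises to a double bond. C5-C6 drops to a single bond and N7-C9 drops to a single bond. One hydrogen moves, and the whole chain has to rewrite its bonding around it.

So what does the hydrogen look like in transit? The optimised saddle point has H4-C9 at 1.56 Å and H4-C4 at 1.25 Å at the transition state. For scale, the ends of the path have H4-C4 measuring 1.13 Å at the reactant end of the path and H4-C9 measuring 1.10 Å at the product end of the path.

How far has each bond really come? Here bond orders are Wiberg bond orders in the IAO basis and charges are IAO charges, at B3LYP-D3(BJ)/def2-SVP. In the calculation, H4-C9 stands at 28% of its change in bond order at the transition state, and H4-C4 stands at 29% of its change in bond order. At the transition state, H4-C4 and H4-C9 are about equally far along.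

And the carbon chain? The saddle point has a C6-C2 bond order of 1.37 at the transition state, a C4-C5 bond order of 1.24 and a C5-C6 bond order of 1.47. On the nitrogen side there is an N7-C9 bond order of 1.22.

What charge does the travelling hydrogen carry? The calculation has a charge of 0.13 e on H4 at the reactant end of the path and a charge of 0.13 e on H4 at the transition state.

Where on the path does this structure lie? The transition state is early. Does the hydrogen stop anywhere on its way across? The path has a single stage.

Now for the energies, where energies are given in electronic energy with zero-point energy at ωB97M-V/def2-TZVP//B3LYP-D3(BJ)/def2-SVP in the gas phase and a barrier is counted from the reactant at its lowest located minimum, unless something else is named. How high is the climb? The computed answer is a 3.9 kcal/mol barrier at ωB97M-V/def2-TZVP//B3LYP-D3(BJ)/def2-SVP in the gas phase, in electronic energy with zero-point energy, above the reactant at its lowest located minimum. Where does the step end? The calculation closes it with a reaction energy of -32.5 kcal/mol at ωB97M-V/def2-TZVP//B3LYP-D3(BJ)/def2-SVP in the gas phase, in electronic energy with zero-point energy, between the reactant and the product, each at its lowest located minimum.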